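Two starting molecules, the diazo compound `COC(=O)[CH:4]=[N+:2]=[N-:3]` and the alkyne `c1coc([C:1]#[CH:5])n1`, have two ways of joining. The diazo compound offers two ends: C4, which carries a hydrogen and the ester group, and the terminal nitrogen N3, with N2 between them. The alkyne has two ends as well: C1, which carries the oxazole ring, and C5, which carries a hydrogen. Each end of the one molecule takes an end of the other, two bonds form, and a ring of five atoms closes. The fork lies in the pairing.

On the path named substituted carbon at nitrogen, `COC(=O)[CH:4]=[N+:2]=[N-:3].c1coc([C:1]#[CH:5])n1>>COC(=O)[C@H:4]1[N:2]=[N:3][C:1](c2ncco2)=[CH:5]1`, C4-C5 forms and N3-C1 forms: the carbon bearing the oxazole ring ends up bonded to nitrogen. On the path named substituted carbon at carbon, `COC(=O)[CH:4]=[N+:2]=[N-:3].c1coc([C:1]#[CH:5])n1>>COC(=O)[C@H:4]1[N:2]=[N:3][CH:5]=[C:1]1c1ncco1`, C4-C1 forms and N3-C5 forms: that same carbon ends up bonded to C4. On both paths C4-N2 drops to a single bond, and C4 becomes a ring carbon holding the hydrogen and the ester group. The triple bond C1-C5 of the alkyne stands as a double bond in either ring. What do the two transition states look like, how high is the barrier of each path, and in what do the two structures differ?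

The transition states come next. Bond orders are Wiberg bond orders in the IAO basis and charges are IAO charges, at B3LYP-D3(BJ)/def2-SVP. On each path the reacting atoms form a ring of five atoms at the transition state, and each structure is s-trans at the carbonyl group on C4. How far have the new bonds come? C4-C5 has made 34% of its change in bond order at the transition state of the substituted carbon at nitrogen path, and N3-C1 has made 22% of its change in bond order. Turning to the other pairing, C4-C1 has made 29% of its change in bond order at the transition state of the substituted carbon at carbon path, and N3-C5 has made 28% of its change in bond order. Where do these points stand along their paths? The transition state is early in both paths.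

With both structures in view, the question is how high each one stands. Barriers are counted from the separated molecules; unless something else is named they are given in electronic energy, in the gas phase, at ωB97M-V/def2-TZVP//B3LYP-D3(BJ)/def2-SVP. In the calculation, the barrier in electronic energy above the separated molecules at ωB97M-V/def2-TZVP//B3LYP-D3(BJ)/def2-SVP in the gas phase on the substituted carbon at carbon path, 17.4 kcal/mol, and that on the substituted carbon at nitrogen path, 17.4 kcal/mol, are about the same. Put as a gap, the barrier in electronic energy above the separated molecules at ωB97M-V/def2-TZVP//B3LYP-D3(BJ)/def2-SVP in the gas phase of the substituted carbon at nitrogen path and that of the substituted carbon at carbon path lie 0.0 kcal/mol apart, which counts as about the same. Is there a path to name here? The substituted carbon at nitrogen path and the substituted carbon at carbon path lie too close to name a winner.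

What differs between the two structures, atom by atom? The four atoms that meet are C4, N3, C1 and C5. The two paths are about the same in the charge on C4 and the charge on N3, all at the transition state. That leaves the two alkyne carbons, each of which has a different partner on each path: C5 meets C4 on one and N3 on the other, and C1 the reverse. With C5 bonding to C4, the structure carries -0.18 e on C5 at the transition state of the substituted carbon at nitrogen path and -0.09 e on C1. With C5 bonding to N3, the structure carries -0.19 e on C5 at the transition state of the substituted carbon at carbon path and -0.07 e on C1.

The two products differ as well. In one ring the carbon bearing the oxazole ring sits next to N3; in the other it sits next to C4. For these two rings, the reaction energy in electronic energy between the separate, relaxed molecules of the two sides at ωB97M-V/def2-TZVP//B3LYP-D3(BJ)/def2-SVP in the gas phase on the substituted carbon at carbon path, -52.8 kcal/mol, is lower than that on the substituted carbon at nitrogen path, -50.2 kcal/mol.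

One further pair of barriers remains: the barrier in electronic energy above the separated molecules at B3LYP-D3(BJ)/def2-SVP in the gas phase on the substituted carbon at carbon path, 13.4 kcal/mol, and that on the substituted carbon at nitrogen path, 13.9 kcal/mol, are about the same.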